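The question is how high the barrier of the step `[CH:2]#[N+:3][NH-:6].CC(C)(C)OC[C:9]#[CH:1]>>CC(C)(C)OC[c:9]1[cH:2][n:3][nH:6][cH:1]1` is, and how far that figure moves with the way it is quoted.

Two bonds have to be made, C2-C9 and N6-C1. C2-N3 and C9-C1, both drawn triple in the reactants, are drawn as ring bonds in the product. In `[CH:2]#[N+:3][NH-:6]` the atoms C2, N3 and N6 form a chain of three, with a formal positive charge on N3 and a formal negative charge on N6, which carries a hydrogen. In `[CH:1]#[C:9]COC(C)(C)C` C1 is the terminal carbon of the triple bond, and C9 bears the methylene group that links through oxygen to the tert-butyl group. C2 joins C9 and N6 joins C1, so C1, C9, C2, N3 and N6 close a ring of five atoms. The product carries no formal charge, N6 keeps its hydrogen and the ether chain stays on C9. The step drawn here, read from left to right, is a 1,3-dipolar cycloaddition of a nitrile imine to an alkyne. At the transition state the reacting atoms form a ring of five atoms.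

What is the barrier once its kind of energy, zero, level and medium are named? What do other levels give on the same geometries, and how large is each shift? What becomes of the number in a continuum solvent? And where does the step end?

One convention has to be fixed to answer these: the level is ωB97M-V/def2-TZVP//B3LYP-D3(BJ)/def2-SVP in the gas phase, the energies are given in electronic energy and a barrier is counted from the separated molecules, unless something else is named. Under it, the calculation assigns the step a 6.9 kcal/mol barrier in electronic energy above the separated molecules at ωB97M-V/def2-TZVP//B3LYP-D3(BJ)/def2-SVP in the gas phase. The same saddle point carries other correct numbers.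

Now the level of theory. Keeping the structures of the saddle point and of the minima on both sides as B3LYP-D3(BJ)/def2-SVP gave them, the barrier in electronic energy above the separated molecules in the gas phase is 3.7 kcal/mol at B3LYP-D3(BJ)/def2-SVP, 6.5 kcal/mol at B3LYP-D3(BJ)/def2-TZVP, 6.0 kcal/mol at M06-2X/6-311+G(d,p), 6.1 kcal/mol at ωB97X-D/def2-SVP and 6.9 kcal/mol at ωB97M-V/def2-TZVP. Each of these can be set against the level that supplied the geometries. Going from B3LYP-D3(BJ)/def2-SVP to B3LYP-D3(BJ)/def2-TZVP//B3LYP-D3(BJ)/def2-SVP, in electronic energy in the gas phase, raises the barrier, counted from the separated molecules, by 2.8 kcal/mol. In the same comparison, going from B3LYP-D3(BJ)/def2-SVP to M06-2X/6-311+G(d,p)//B3LYP-D3(BJ)/def2-SVP, in electronic energy in the gas phase, raises the barrier, counted from the separated molecules, by 2.3 kcal/mol. Likewise, going from B3LYP-D3(BJ)/def2-SVP to ωB97X-D/def2-SVP//B3LYP-D3(BJ)/def2-SVP, in electronic energy in the gas phase, raises the barrier, counted from the separated molecules, by 2.4 kcal/mol.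

The medium comes last, with three continuum models. Going from the gas phase to a conductor-like polarizable continuum model of acetonitrile at B3LYP-D3(BJ)/def2-SVP, in electronic energy, raises the barrier, counted from the separated molecules, by 3.3 kcal/mol. With the second model, going from the gas phase to the SMD (solvation model based on density) continuum model of acetonitrile at B3LYP-D3(BJ)/def2-SVP, in electronic energy, raises the barrier, counted from the separated molecules, by 2.4 kcal/mol. With the third, going from the gas phase to a conductor-like polarizable continuum model of toluene at B3LYP-D3(BJ)/def2-SVP, in electronic energy, raises the barrier, counted from the separated molecules, by 1.8 kcal/mol.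

What remains is where the step leads, the ring `CC(C)(C)OCc1cn[nH]c1`. The step has a reaction energy that comes to -102.0 kcal/mol in electronic energy between the minima at the two ends of the path at B3LYP-D3(BJ)/def2-SVP in the gas phase. It also has a reaction energy that comes to -105.5 kcal/mol in electronic energy between the minima at the two ends of the path at ωB97M-V/def2-TZVP//B3LYP-D3(BJ)/def2-SVP in the gas phase.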